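Notes on the azide and alkyne step, for later. Reaction as drawn: `S1[C@H](CO)[C@H]([C@H]([C@@H]1n1c(c(nc1)C(N)=O)[C:8]#[CH:7])O)O.c1cc(ccc1F)C[N:1]=[N+:5]=[N-:4]>>S1[C@@H](n2cnc(C(N)=O)c2-[c:8]2[n:1](Cc3ccc(cc3)F)[n:5][n:4][cH:7]2)[C@H](O)[C@H](O)[C@H]1CO`. On the substrate, C8 carries the imidazole ring and C7 carries one hydrogen and nothing else. Around the attachment point, the imidazole ring has two neighbours: a ring carbon with the carboxamide group and a ring nitrogen with a five-membered sulfur ring bearing hydroxyl groups. On the fluorobenzyl azide, N1 carries the methylene of the fluorobenzyl group, N4 is the bare terminal nitrogen and N5 sits between them.

Read left to right, the step is a cycloaddition of an azide to a terminal alkyne that gives the 1,5-triazole. As drawn, C7-N4 and C8-N1 form, so a new ring closes through C7, C8, N1, N5 and N4. Nothing is drawn as breaking outright, but two multiple bonds are involved: C7-C8 is a triple bond in the reactant and N5-N4 is a double bond.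

Questions to hold on to. C8 has the ring substituent, N1 has the methylene and the other two atoms are bare, so do the two new bonds look alike at the saddle point? Which is the shorter one? How much bonding does each show there, and what remains of the two multiple bonds?

Distances come first: C7-N4 at the saddle, 2.11 Å, is shorter than C8-N1, 2.16 Å. One note for later: the charges and the Wiberg bond orders were taken from GFN2-xTB. For the new bonds, the calculation assigns a C7-N4 bond order of 0.30 in the transition structure and a C8-N1 bond order of 0.23. For the two multiple bonds, the computed structure shows a C7-C8 bond order of 2.51 and an N5-N4 bond order of 2.05.

How high is the step?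

A neural network potential named OrbMol v2 yielded the coordinates and energies. The potential approximates ωB97M-V/def2-TZVPD. Geometries and energies both include a correction from a small network trained on related steps at the potential's target DFT level. Reminder: barriers count from the two partners' complex, in gas-phase electronic energy. For this step the computation returns a 24.3 kcal/mol barrier. The start is one located arrangement of the partners, in one conformer, which need not be the lowest.

Where does the step end? The product has C7-N4 measuring 1.35 Å at the end of the path and a C8-N1 distance of 1.35 Å in the path's last minimum. For the step as a whole, the computed result is a -70.1 kcal/mol reaction energy from start to end of the path.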